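`CC(=O)[CH:8]=[N+:9]=[N-:1].COC[C:3]#[CH:4]>>COC[C:3]1=[CH:4][C@H:8](C(C)=O)[N:9]=[N:1]1`

`CC(=O)[CH:8]=[N+:9]=[N-:1].c1ccc([C:3]#[CH:4])nc1>>CC(=O)[C@H:8]1[N:9]=[N:1][C:3](c2ccccn2)=[CH:4]1`

One class holds both reactions shown: taken from left to right as drawn, either one is a 1,3-dipolar cycloaddition of a diazo compound to an alkyne.

One change separates the two: the group on C3, methoxymethyl in the methoxymethyl member, 2-pyridyl in the 2-pyridyl member. Left-hand side of each: two molecules. One is the diazo compound, its chain running C8, N9, N1, with an acetyl group and a hydrogen on C8. The other is a terminal alkyne, C3 triple-bonded to C4, with a hydrogen on C4. Right-hand side of each: one molecule, with a five-membered ring of C3, C4, C8, N9 and N1. For both members, two bonds form: C8-C4 and N1-C3. The right-hand side has them, the left-hand side has not. C4-C3 is triple on the left and double on the right. C8-N9 drops to a single bond. No pair of atoms loses its bond altogether. The formal charges on N9 and N1 are gone on the right, and C8 is now a stereocentre. The changed group sits directly on C3, an atom whose bonds change, on each side: on the alkyne carbon at left, on the ring carbon bonded to N1 and C4 at right. Methoxymethyl joins C3 through its methylene carbon, 2-pyridyl through the ring carbon next to the pyridine nitrogen.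

Reactants and products keep the structures optimised at B3LYP-D3(BJ)/def2-SVP, at whichever level their energy is computed; reaction energies are ranked with their signs, the more negative being the lower, and not ranked at 1.0 kcal/mol or less apart; either member's reaction energy is a difference between the separate, relaxed molecules of the two sides: right-hand side less left-hand side; only the level changes; the reaction energies stay electronic and in the gas phase. Taken at B3LYP/def2-SVP, the reaction energy is -42.1 kcal/mol in the methoxymethyl member's case and -45.1 kcal/mol in the 2-pyridyl member's: a difference of 3.0 kcal/mol, and the 2-pyridyl member lies lower. At B3LYP-D3(BJ)/def2-SVP the methoxymethyl member shows a reaction energy of -47.9 kcal/mol, the 2-pyridyl member one of -51.0 kcal/mol: a difference of 3.1 kcal/mol, and the 2-pyridyl member lies lower. The 2-pyridyl member's reaction energy less the methoxymethyl member's equals the energy of an exchange on paper, in which the 2-pyridyl member's reaction runs forwards and the methoxymethyl member's backwards. On going from B3LYP/def2-SVP to B3LYP-D3(BJ)/def2-SVP the reaction energy of the methoxymethyl member shifts by -5.8 kcal/mol, the one of the 2-pyridyl member by -5.9 kcal/mol; the difference reads -3.0 kcal/mol at B3LYP/def2-SVP and -3.1 kcal/mol at B3LYP-D3(BJ)/def2-SVP and so changes by 0.1 kcal/mol. For 566 counted pairs from 491 reactions of the class, the median shift of a reaction energy is 6.8 kcal/mol in size, the median change of a difference 0.8 kcal/mol; eight in ten differences change by 1.6 kcal/mol or less; ranking is possible at B3LYP/def2-SVP for 415 pairs: at B3LYP-D3(BJ)/def2-SVP the ranking comes out the same in 372, opposite in 7, too close to call in 36; this pair is one of the pairs counted for the class. If a pair is a new one of this class, estimate the difference at B3LYP-D3(BJ)/def2-SVP by the one at B3LYP/def2-SVP; eight times out of ten the two lie within 1.6 kcal/mol; in 372 of the 415 ranked pairs the lower member stays the same; single reaction energies are shifted at least twice as much, 6.8 kcal/mol against 0.8 kcal/mol in the median; the accuracy of either level is not what these counts test. This pair's own difference changes by 0.1 kcal/mol between the two settings, within the rule's 1.6 kcal/mol; the ranking is the same both times: the 2-pyridyl member lies lower at B3LYP/def2-SVP and at B3LYP-D3(BJ)/def2-SVP.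

How often such an estimate holds was counted on some computed cases of the class; for further cases it may hold less often.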